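`Br[C:4]#[N+:8][O-:3].CC(=O)[C:2](C)=[CH2:6]`

C4 carries a bromine atom and is triply bonded to N8, and N8, with its positive formal charge, carries the negatively charged O3. In the alkene, C6 is a methylene end, while C2 carries a methyl group and an acetyl group. The step is drawn as `Br[C:4]#[N+:8][O-:3].CC(=O)[C:2](C)=[CH2:6]>>CC(=O)[C@@:2]1(C)[O:3][N:8]=[C:4](Br)[CH2:6]1`. The step drawn here, read from left to right, is a 1,3-dipolar cycloaddition of a nitrile oxide to an alkene.

Two bonds form, C4-C6 and O3-C2, while C6-C2 drops to a single bond and C4-N8 drops from a triple to a double bond. The drawn product holds a ring of five atoms, O3, N8, C4, C6 and C2, with the bromine atom still on C4 and the methyl and acetyl groups still on C2. At the saddle point the reacting atoms form a ring of five atoms, and the arrangement is s-cis: the oxygen of the non-reacting carbonyl group on C2 lies on the same side of its bond to C2 as the double bond C6-C2.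

The saddle point and the minima on both sides were optimised at B3LYP-D3(BJ)/def2-SVP, and each other level treated here is a single point on those structures. How high is the barrier at the level of the optimisation? What do the other levels give for this saddle point, and how far do their barriers lie from that first value?

For the energies, here the level is B3LYP-D3(BJ)/def2-SVP in the gas phase, energies are told in electronic energy and a barrier is measured from the separated molecules, save where something else is named. The optimised saddle point stands at a 2.7 kcal/mol barrier above the separated molecules, in electronic energy at B3LYP-D3(BJ)/def2-SVP in the gas phase. Changing the basis set and keeping the functional, the calculation gives a 5.3 kcal/mol barrier above the separated molecules, in electronic energy at B3LYP-D3(BJ)/def2-TZVP//B3LYP-D3(BJ)/def2-SVP in the gas phase. Changing the functional and keeping the basis set of the optimisation, it comes to a 3.5 kcal/mol barrier above the separated molecules, in electronic energy at PBE0-D3(BJ)/def2-SVP//B3LYP-D3(BJ)/def2-SVP in the gas phase.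

Now the step as a whole, from the two reactants to the ring. The optimisation level assigns it a -50.9 kcal/mol reaction energy between the separate, relaxed molecules of the two sides, in electronic energy at B3LYP-D3(BJ)/def2-SVP in the gas phase. The single point with the changed basis set yields a -47.5 kcal/mol reaction energy between the separate, relaxed molecules of the two sides, in electronic energy at B3LYP-D3(BJ)/def2-TZVP//B3LYP-D3(BJ)/def2-SVP in the gas phase. With the changed functional the value is a -57.5 kcal/mol reaction energy between the separate, relaxed molecules of the two sides, in electronic energy at PBE0-D3(BJ)/def2-SVP//B3LYP-D3(BJ)/def2-SVP in the gas phase.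

What separates each barrier from the value at the optimisation level? With B3LYP-D3(BJ)/def2-SVP as the reference, B3LYP-D3(BJ)/def2-TZVP//B3LYP-D3(BJ)/def2-SVP gives a barrier, counted from the separated molecules, that is 2.6 kcal/mol higher, in electronic energy in the gas phase. With B3LYP-D3(BJ)/def2-SVP as the reference, PBE0-D3(BJ)/def2-SVP//B3LYP-D3(BJ)/def2-SVP moves the barrier, counted from the separated molecules, by no more than 0.8 kcal/mol, in electronic energy in the gas phase: the two values count as about the same. Outside that comparison, ωB97M-V/def2-TZVP, which benchmarks usually find more accurate, gives this step a reaction energy of -58.8 kcal/mol on the same geometries.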